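The bonds to be made and changed in `C[C:8](C)=[C:3]=O.CC(=O)[C:4]#[CH:9]>>CC(=O)[C:4]1=[CH:9][C:8](C)(C)[C:3]1=O` all lie among the atoms C8, C3, C4 and C9. The step drawn here, read from left to right, is a [2+2] cycloaddition of a ketene with an alkyne to a cyclobutenone.

What is the ketene here? It is dimethylketene, `C[C:8](C)=[C:3]=O`. C8 carries two methyl groups and a double bond to C3. C3 stands between C8 and the oxygen, with a double bond to each, and it carries no hydrogen.

What is the alkyne? It is butynone, `CC(=O)[C:4]#[CH:9]`. C4 and C9 share the triple bond. C9 is the terminal carbon and carries one hydrogen. C4 carries an acetyl group, whose carbonyl carbon is joined directly to C4.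

Which atom of the ketene joins which atom of the alkyne? C8, the carbon with the two methyl groups, joins C9, the carbon with the hydrogen: C8-C9 forms. C3, the carbon with the oxygen, joins C4, the carbon with the acetyl group: C3-C4 forms. Two bonds form, and each of them links one molecule to the other.

What becomes of the multiple bonds between the reacting atoms? C8-C3 drops to a single bond. C4-C9 drops to a double bond. The carbon-oxygen double bond at C3 stays as drawn, and so does the carbonyl of the acetyl group. All atoms of both molecules stay in the product.

What is new in the product? `CC(=O)[C:4]1=[CH:9][C:8](C)(C)[C:3]1=O` holds a four-membered ring, closed by C8-C9 and C3-C4. C8 now has four carbon neighbours, C3 is a ketone carbon within the ring, and the ring double bond runs between C4, with its acetyl group, and C9, with its hydrogen.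

Both barriers count from the separated molecules, at B3LYP-D3(BJ)/def2-SVP, with geometries and harmonic frequencies of that level, as ideal gases at 298.15 K and 1 atm each; in this class two molecules meet at the saddle point. The Gibbs free energy of activation is the electronic barrier plus the changes in zero-point energy and thermal enthalpy, plus the entropy term, which is minus the temperature times the change in entropy. 20.4 kcal/mol in electronic energy, 32.7 kcal/mol in free energy: a correction of +12.3 kcal/mol. The entropy term alone comes to +12.6 kcal/mol: at the saddle point two molecules move as one unit, and free motion has turned into vibration.

In the 70 reactions counted for this class the median correction is +11.9 kcal/mol, four in five from +10.2 kcal/mol to +13.6 kcal/mol; here it lies inside that range. A margin of 1.7 kcal/mol around the electronic barrier plus 11.9 kcal/mol took in at least four in five of these reactions: keep it for a further reaction. Here: 32.3 kcal/mol by the sum, 32.7 kcal/mol by the calculation: 0.4 kcal/mol apart, inside the margin.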